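I start with what is drawn. The reactant of the E-alkene path is `CC(C)(C)[C@H:2]([CH:9]=[CH2:5])[O:7][C:4]#[N:6]`. C2 carries a tert-butyl group, a hydrogen, the vinyl group through C9, and the cyanate group through O7. C9 is doubly bonded to the terminal methylene C5. O7 is joined to C4, and C4 is triply bonded to N6.

Now the bonds. In both paths N6-C5 forms and O7-C2 breaks. In the drawing, C2-C9 and C4-O7 rise to double bonds, C9-C5 drops to a single bond and C4-N6 drops to a double bond. The whole change reads `CC(C)(C)[C@H:2]([CH:9]=[CH2:5])[O:7][C:4]#[N:6]>>CC(C)(C)/[CH:2]=[CH:9]/[CH2:5][N:6]=[C:4]=[O:7]`. I count the reacting atoms: C2, C9, C5, N6, C4, O7. At the transition state they form a ring of six atoms, on either path.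

Where is the fork? The bonds are the same. The names differ: the E-alkene path ends in `CC(C)(C)/[CH:2]=[CH:9]/[CH2:5][N:6]=[C:4]=[O:7]`, the Z-alkene path in `CC(C)(C)/[CH:2]=[CH:9]\[CH2:5][N:6]=[C:4]=[O:7]`. What separates them is the geometry of the new double bond between C2 and C9.

What would one expect from the structures alone? The forecaster pictured a chair-like ring in which the tert-butyl group on C2 could sit pseudo-equatorial or pseudo-axial. It reasoned that the equatorial placement would give the E-alkene and the axial placement the Z-alkene. The forecaster argued that a group of that size would be pressed against the oxygen, the cyanate carbon and the methylene when axial. It thought that the cis arrangement in the Z product would be felt in part already at the transition structure. The forecaster judged that a boat-like ring would bring an eclipsing penalty of its own and would give the Z path no relief. The forecaster expected that the E-alkene path would have the lower barrier, by a clear gap.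

I need a convention for the energies: barriers are counted from the reactant at its lowest located minimum; unless something else is named they are given in electronic energy, in the gas phase, at ωB97M-V/def2-TZVP//B3LYP-D3(BJ)/def2-SVP. On the two barriers, the blind forecast that the E-alkene path would have the lower barrier holds: the barrier in electronic energy above the reactant at its lowest located minimum at ωB97M-V/def2-TZVP//B3LYP-D3(BJ)/def2-SVP in the gas phase on the E-alkene path, 17.6 kcal/mol, is lower than that on the Z-alkene path, 22.8 kcal/mol. As to the size of the gap, the blind forecast of 4.5 kcal/mol for the gap by which the E-alkene path would lie below the other, both barriers taken in electronic energy above the reactant at its lowest located minimum at ωB97M-V/def2-TZVP//B3LYP-D3(BJ)/def2-SVP in the gas phase, came out 0.7 kcal/mol too small, which counts as a hit.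

I commit to the verdict. In the calculation, the E-alkene path is favoured over the Z-alkene path, of the paths computed. Put as one difference, the barrier in electronic energy above the reactant at its lowest located minimum at ωB97M-V/def2-TZVP//B3LYP-D3(BJ)/def2-SVP in the gas phase of the Z-alkene path lies 5.2 kcal/mol above that of the E-alkene path.

Next question: how far have the bonds come at each saddle point? One note before that: bond orders are Wiberg bond orders in the IAO basis, at B3LYP-D3(BJ)/def2-SVP. I take the E-alkene path, where at the E-alkene transition state, O7-C2 is further along than N6-C5. For the other path, O7-C2 is further along than N6-C5 at the Z-alkene transition state. Side by side, the two paths are about the same in the mean share of their change in bond order that the two forming and breaking bonds have made, the share of its change in bond order that N6-C5 has made, the share of its change in bond order that O7-C2 has made and the synchronicity, all at the transition state.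

Then the product side. The computed result is that the reaction energy in electronic energy between the separate, relaxed molecules of the two sides at ωB97M-V/def2-TZVP//B3LYP-D3(BJ)/def2-SVP in the gas phase on the E-alkene path, -24.6 kcal/mol, is lower than that on the Z-alkene path, -20.3 kcal/mol.

What remains is the geometry's own level, where the barrier in electronic energy above the reactant at its lowest located minimum at B3LYP-D3(BJ)/def2-SVP in the gas phase on the E-alkene path, 12.9 kcal/mol, is lower than that on the Z-alkene path, 17.6 kcal/mol.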